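`C/[N+:1]([CH2-:4])=[CH:9]/c1ccc([N+](=O)[O-])cc1.Cl[C:5]#[CH:6]>>C[N:1]1[CH2:4][CH:6]=[C:5](Cl)[C@@H:9]1c1ccc([N+](=O)[O-])cc1`

`C/[N+:1]([CH2-:4])=[CH:9]/c1ccc([N+](=O)[O-])cc1.C[C:5]#[CH:6]>>C[N:1]1[CH2:4][CH:6]=[C:5](C)[C@H:9]1c1ccc([N+](=O)[O-])cc1`

As drawn, from left to right, either reaction is a 1,3-dipolar cycloaddition of an azomethine ylide to an alkyne.

Both reactions start from the same azomethine ylide. Its nitrogen, N1, carries a methyl group and the formal positive charge and stands between two carbons. One is C4, a methylene end with the formal negative charge, joined to N1 by a single bond. The other is C9, joined to N1 by a double bond and bearing one hydrogen and a para-nitrophenyl group. The partner in each case is an alkyne with the carbon-carbon triple bond C5-C6, and C6 bears a hydrogen. In the chloro member the alkyne is chloroethyne; in the methyl member it is propyne. In both reactions two bonds form, C9-C5 and C4-C6, and no bond breaks as drawn. C5-C6, a triple bond in the alkyne, is a double bond in the product, and the carbon-nitrogen double bond of the ylide is a single bond there. The one group that is changed stands on C5: a chlorine atom in the chloro member, a methyl group in the methyl member. It sits directly on a reacting atom, at one end of the new bond C9-C5. Each product holds a five-membered ring of one nitrogen and four carbons. The ring runs N1, C4, C6, C5, C9, and the changed group stays on its alkene carbon C5, next to the aryl-bearing C9.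

At 1.0 kcal/mol or less a gap counts as too close to call; the geometries come from B3LYP-D3(BJ)/def2-SVP for both levels; every barrier below is an electronic energy in the gas phase; for either member a barrier is the height above the separated molecules.

For the chloro member the barrier at M06-2X/def2-TZVP is 3.2 kcal/mol, for the methyl member it is 5.1 kcal/mol; the chloro member's is the lower by 1.9 kcal/mol.

At ωB97M-V/def2-TZVP, the chloro member has a barrier of 2.0 kcal/mol and the methyl member one of 4.3 kcal/mol: the two lie 2.3 kcal/mol apart, and the chloro member has the lower barrier.

With the change of level the chloro member's barrier moves by -1.2 kcal/mol and the methyl member's by -0.8 kcal/mol; the gap between the two, counted as the methyl member's barrier less the chloro member's, changes from +1.9 kcal/mol to +2.3 kcal/mol, by 0.4 kcal/mol.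

With 120 pairs of 121 reactions of this class counted, the sizes of the moves have these medians: 0.7 kcal/mol for a barrier, 0.2 kcal/mol for a gap; for eight of ten gaps the move is 0.3 kcal/mol or less; counted over the 74 pairs whose gap is called at M06-2X/def2-TZVP: the same order at ωB97M-V/def2-TZVP in 67, the other order in none, too close to call in 7; this pair is one of those counted.

Should a further pair of this class come up, carry the gap over from M06-2X/def2-TZVP to ωB97M-V/def2-TZVP unchanged and allow 0.3 kcal/mol, which covers eight cases of ten; a barrier by itself moves by 0.7 kcal/mol in the median, at least twice as far as a gap (0.2 kcal/mol); the 0.3 kcal/mol comes from the spread of the gaps' moves and says nothing of the error of either level.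

For this pair the gap's move is 0.4 kcal/mol: beyond the 0.3 kcal/mol that covers eight cases of ten; the order of the two holds, with the chloro member the lower at M06-2X/def2-TZVP as at ωB97M-V/def2-TZVP.

How often such an estimate holds was counted on some computed cases of the class; for further cases it may hold less often.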